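Notes to self, starting from the drawing: in the diazo compound `COC(=O)[C:5](C)=[N+:6]=[N-:7]`, the reacting carbon C5 bears a methyl group and an ester group and is bonded to N6, with N7 at the end of the chain. Its partner is acetylene, `[CH:1]#[CH:8]`, where C1 and C8 each bear one hydrogen. The product side is one molecule, `COC(=O)[C@:5]1(C)[N:6]=[N:7][CH:8]=[CH:1]1`. As drawn, from left to right, this step is a 1,3-dipolar cycloaddition of a diazo compound to an alkyne. In the diazo compound as drawn, C5 is double-bonded to N6, N6 has the formal plus charge and N7 the formal minus charge. C1 and C8 share a triple bond. Two bonds form: C5-C1 and N7-C8. No pair of atoms bonded on the reactant side comes apart. C5-N6 drops to a single bond, and C1-C8 drops to a double bond. The product is a ring of five atoms, running C5, N6, N7, C8, C1 and back to C5, with a double bond between N6 and N7. The ring carries no formal charges. C5 has four neighbours on the product side: the methyl group, the ester group, N6 and C1. These are four different groups, and the product is drawn with one definite configuration at that centre. Reaction energies are differences between the separate, relaxed molecules of the two sides; both levels are run on one set of geometries, from B3LYP-D3(BJ)/def2-SVP; the energies are electronic, in the gas phase. This step's reaction energy reads -46.6 kcal/mol at B3LYP-D3(BJ)/def2-SVP and -41.2 kcal/mol at B3LYP-D3(BJ)/def2-TZVP: the reaction energy shifts by +5.4 kcal/mol. Within the class, over 479 counted steps, the shift has its median at +5.4 kcal/mol; +4.5 kcal/mol to +7.5 kcal/mol holds eight of ten; this step is among those counted and lies inside that span. For a further step in this class, add 5.4 kcal/mol to the value at B3LYP-D3(BJ)/def2-SVP, and the result estimates its reaction energy at B3LYP-D3(BJ)/def2-TZVP, with a margin of 2.1 kcal/mol, that span's farthest reach from its median; such a margin covers the move from one level to the other and says nothing of the error left at the second. On this step -46.6 kcal/mol plus 5.4 kcal/mol gives -41.2 kcal/mol, which is the value computed at B3LYP-D3(BJ)/def2-TZVP to the tenth.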